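Question: for the step `C[C@@H:1]([C:5](=O)O)/[C:9](N)=[CH:8]/N>>C/[CH:1]=[C:9](/N)[C@@H:8](N)[C:5](=O)O`, how high is the barrier, and by how much does that number differ among the levels applied to the same optimised saddle point and minima?

Answer. Start from the reactant `C[C@@H:1]([C:5](=O)O)/[C:9](N)=[CH:8]/N`. C1 is a stereocentre that carries a methyl group, a hydrogen, the carboxyl carbon C5 and the alkene carbon C9. C9 bears an amino group and is doubly bonded to C8, which carries a hydrogen and a second amino group. In the product `C/[CH:1]=[C:9](/N)[C@@H:8](N)[C:5](=O)O` the carboxyl group stands on C8, now a stereocentre with its amino group, while C1 keeps its methyl group and its hydrogen. The acid group thus migrates from one end of the three-carbon unit C1, C9, C8 to the other end. C1-C5 breaks and C5-C8 forms. C1-C9 rises to a double bond and C9-C8 drops to a single bond. At the saddle point the reacting atoms C1, C5, C8 and C9 form a ring of four atoms.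

What does it cost to carry a carboxyl carbon across in this way? On conventions, energies are given in electronic energy at B3LYP-D3(BJ)/def2-SVP in the gas phase, unless something else is named, and a barrier is counted from the minimum at the reactant end of the path. The geometry's own level assigns this migration a barrier of 55.4 kcal/mol in electronic energy above the minimum at the reactant end of the path at B3LYP-D3(BJ)/def2-SVP in the gas phase. Where does the product minimum lie relative to the reactant minimum? The same treatment yields a reaction energy in electronic energy between the minima at the two ends of the path at B3LYP-D3(BJ)/def2-SVP in the gas phase that comes to 3.1 kcal/mol.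

What do single points at the other levels give? Take first the level with the same name apart from the dispersion term. There the calculation finds a barrier of 55.8 kcal/mol in electronic energy above the minimum at the reactant end of the path at B3LYP/def2-SVP//B3LYP-D3(BJ)/def2-SVP in the gas phase. Set against the geometry's own level, going from B3LYP-D3(BJ)/def2-SVP to B3LYP/def2-SVP//B3LYP-D3(BJ)/def2-SVP, in electronic energy in the gas phase, moves the barrier, counted from the minimum at the reactant end of the path, by 0.4 kcal/mol, which counts as about the same. For the two end minima this level has a reaction energy in electronic energy between the minima at the two ends of the path at B3LYP/def2-SVP//B3LYP-D3(BJ)/def2-SVP in the gas phase that comes to 3.6 kcal/mol.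

The remaining level differs in both parts of its name. It returns a barrier of 54.5 kcal/mol in electronic energy above the minimum at the reactant end of the path at ωB97M-V/def2-TZVP//B3LYP-D3(BJ)/def2-SVP in the gas phase, and for the end minima a reaction energy in electronic energy between the minima at the two ends of the path at ωB97M-V/def2-TZVP//B3LYP-D3(BJ)/def2-SVP in the gas phase that comes to 3.8 kcal/mol. As for the shift, going from B3LYP-D3(BJ)/def2-SVP to ωB97M-V/def2-TZVP//B3LYP-D3(BJ)/def2-SVP, in electronic energy in the gas phase, moves the barrier, counted from the minimum at the reactant end of the path, by 0.9 kcal/mol, which counts as about the same.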